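`[BH3-:3][NH3+:4].c1ccc(/[CH:8]=[N:2]/c2ccco2)cc1`

Two bonds have to be made and two have to be broken. H3-C8 forms and H4-N2 forms; B3-H3 breaks and H4-N4 breaks. The whole reaction, with its labels, is `[BH3-:3][NH3+:4].c1ccc(/[CH:8]=[N:2]/c2ccco2)cc1>>[BH2:3][NH2:4].c1ccc([CH2:8][NH:2]c2ccco2)cc1`.

The hydrogen source is `[BH3-:3][NH3+:4]`. As drawn, B3 carries a formal negative charge and N4 a formal positive one, and the two atoms are joined directly. H3 sits on B3, and H4 sits on N4.

The partner that takes up both hydrogens is `c1ccc(/[CH:8]=[N:2]/c2ccco2)cc1`. C8 and N2 are joined by a double bond. C8 bears a phenyl ring and one hydrogen of its own, while N2 bears a furan ring, attached at the carbon next to the ring oxygen. In the product `c1ccc([CH2:8][NH:2]c2ccco2)cc1` C8-N2 drops to a single bond, with H3 on the carbon and H4 on the nitrogen. The second product is `[BH2:3][NH2:4]`, drawn without formal charges.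

Several things are open. Does the path run through one stage or through several? Where along it does the transition state lie? How do the four bonds to hydrogen stand against each other at that place? And how high is the barrier?

Two conventions come in here, since bond orders and energies are needed from now on. On the one side, the bond orders are of Wiberg's kind, in the IAO basis. On the other, unless something else is named, an energy here is an electronic energy at B3LYP-D3(BJ)/def2-SVP in the gas phase, and a barrier is counted from the complex of the two partners.

The shape of the path is the thing to settle at the outset, and the calculation finds that the path has a single stage.

Where does the top of the path lie? In the computed path the transition state comes at 49% of the stretch of the path in which the bonds change. A second way to ask is by the bonds themselves, and judged by how far the bond changes have come, the transition state is central.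

At that place both hydrogens deserve a look, each between the atom it leaves and the atom it goes to. In the optimised structure, at 49% of the stretch of the path in which the bonds change the electronic energy at B3LYP-D3(BJ)/def2-SVP in the gas phase is 18.2 kcal/mol above the complex of the two partners, with H4-N2 at 1.40 Å (bond order 0.34), H3-C8 at 1.38 Å (0.44), H4-N4 at 1.20 Å (0.55), B3-H3 at 1.40 Å (0.48).

How does the transfer from boron stand against the transfer from nitrogen there? For the two bonds of H3, at the transition state, B3-H3 and H3-C8 are about equally far along. For the two bonds of H4, H4-N4 and H4-N2 are about equally far along at the transition state. Across the two transfers, B3-H3 is further along than H4-N2 at the transition state, and B3-H3 is further along than H4-N4 at the transition state.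

How high is the climb? The path's own top corresponds to a barrier of 18.2 kcal/mol in electronic energy above the complex of the two partners at B3LYP-D3(BJ)/def2-SVP in the gas phase. A single-point energy on the same geometry yields a barrier of 20.6 kcal/mol in electronic energy above the complex of the two partners at ωB97M-V/def2-TZVP//B3LYP-D3(BJ)/def2-SVP in the gas phase.

What is left to look at is the product end, where H3 and H4 can be checked against their old and their new neighbours. There, at 96% of the stretch of the path in which the bonds change the electronic energy at B3LYP-D3(BJ)/def2-SVP in the gas phase is 7.2 kcal/mol below the complex of the two partners, with H4-N2 at 1.02 Å (bond order 0.85), H3-C8 at 1.12 Å (0.86), H4-N4 at 2.01 Å (0.04), B3-H3 at 1.92 Å (0.07).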